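I begin with the drawing: `CO[C:6]1=[N:9][C@@H:7](c2ccc(Br)cc2)[CH2:8]1>>CO[C:6](/[N:9]=[CH:7]\c1ccc(Br)cc1)=[CH2:8]`. I read the left side. The reactant holds a four-membered ring. C6 carries the methoxy group and is bonded to N9 and C8. C7 carries the bromophenyl group and one hydrogen. C8 is a methylene between C6 and C7. Now the right side. The ring is gone, C6 still carries the methoxy group, and C8 is a methylene end. C7 keeps its bromophenyl group and its hydrogen. I list the changes. C8-C7 breaks. C8-C6 rises to a double bond. N9-C7 rises to a double bond. C6-N9 drops to a single bond.

The step drawn here, read from left to right, is a four-electron ring opening of a 1-azetine.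

I have the step. Now my questions. How high is its barrier? Which energy do I mean by that word? Does the number move when I go from one kind of energy to the next? Does it move with the level of theory? Does it move with the medium? Where does the step end?

I need a convention before any energy. Barriers are counted from the reactant at its lowest located minimum; unless something else is named they are given in electronic energy, in the gas phase, at ωB97M-V/def2-TZVP//B3LYP-D3(BJ)/def2-SVP. I start with electronic energy, and the calculation gives a barrier of 42.5 kcal/mol in electronic energy above the reactant at its lowest located minimum at ωB97M-V/def2-TZVP//B3LYP-D3(BJ)/def2-SVP in the gas phase. Zero-point energy comes next, and I write down a barrier of 40.5 kcal/mol in electronic energy with zero-point energy above the reactant at its lowest located minimum at ωB97M-V/def2-TZVP//B3LYP-D3(BJ)/def2-SVP in the gas phase. Enthalpy is the next kind, where I have a barrier of 40.4 kcal/mol in enthalpy above the reactant at its lowest located minimum at ωB97M-V/def2-TZVP//B3LYP-D3(BJ)/def2-SVP in the gas phase. Now free energy, where I reach a barrier of 40.9 kcal/mol in free energy (harmonic, 1 atm) above the reactant at its lowest located minimum at ωB97M-V/def2-TZVP//B3LYP-D3(BJ)/def2-SVP in the gas phase.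

The treatment of low modes after Grimme places each vibration's entropy between that of a harmonic oscillator and that of a free rotor, closer to the rotor the softer the vibration, while zero-point energy and enthalpy stay harmonic. That treatment brings a barrier of 40.6 kcal/mol in free energy (low modes after Grimme, 1 atm) above the reactant at its lowest located minimum at ωB97M-V/def2-TZVP//B3LYP-D3(BJ)/def2-SVP in the gas phase. I switch the standard state and note a barrier of 40.9 kcal/mol in free energy (harmonic, 1 M) above the reactant at its lowest located minimum at ωB97M-V/def2-TZVP//B3LYP-D3(BJ)/def2-SVP in the gas phase. With the low modes treated after Grimme again, I note a barrier of 40.6 kcal/mol in free energy (low modes after Grimme, 1 M) above the reactant at its lowest located minimum at ωB97M-V/def2-TZVP//B3LYP-D3(BJ)/def2-SVP in the gas phase.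

I repeat the walk at the level of the geometry. Going from electronic energy to electronic energy with zero-point energy at B3LYP-D3(BJ)/def2-SVP in the gas phase lowers the barrier, counted from the reactant at its lowest located minimum, by 2.0 kcal/mol. Next, going from electronic energy to enthalpy at B3LYP-D3(BJ)/def2-SVP in the gas phase lowers the barrier, counted from the reactant at its lowest located minimum, by 2.1 kcal/mol. Then going from electronic energy to free energy (harmonic, 1 atm) at B3LYP-D3(BJ)/def2-SVP in the gas phase lowers the barrier, counted from the reactant at its lowest located minimum, by 1.6 kcal/mol. Finally, going from electronic energy to free energy (low modes after Grimme, 1 atm) at B3LYP-D3(BJ)/def2-SVP in the gas phase lowers the barrier, counted from the reactant at its lowest located minimum, by 1.9 kcal/mol.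

Now I hold the geometries and change the level. With the saddle point and the minima on both sides kept as optimised at B3LYP-D3(BJ)/def2-SVP, the barrier in electronic energy above the reactant at its lowest located minimum in the gas phase comes to 36.6 kcal/mol at B3LYP-D3(BJ)/def2-SVP, 38.5 kcal/mol at B3LYP/6-31G(d), 41.0 kcal/mol at PBE0-D3(BJ)/def2-SVP, 40.1 kcal/mol at PBE0-D3(BJ)/def2-TZVP and 42.5 kcal/mol at ωB97M-V/def2-TZVP. I take the shifts one by one. Going from B3LYP-D3(BJ)/def2-SVP to B3LYP/6-31G(d)//B3LYP-D3(BJ)/def2-SVP, in electronic energy in the gas phase, raises the barrier, counted from the reactant at its lowest located minimum, by 1.9 kcal/mol. Next, going from B3LYP-D3(BJ)/def2-SVP to PBE0-D3(BJ)/def2-SVP//B3LYP-D3(BJ)/def2-SVP, in electronic energy in the gas phase, raises the barrier, counted from the reactant at its lowest located minimum, by 4.4 kcal/mol. Then going from B3LYP-D3(BJ)/def2-SVP to PBE0-D3(BJ)/def2-TZVP//B3LYP-D3(BJ)/def2-SVP, in electronic energy in the gas phase, raises the barrier, counted from the reactant at its lowest located minimum, by 3.4 kcal/mol.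

Last comes the medium, with two continuum models for each of two solvents. Going from the gas phase to a conductor-like polarizable continuum model of acetonitrile at B3LYP-D3(BJ)/def2-SVP, in electronic energy, moves the barrier, counted from the reactant at its lowest located minimum, by 0.2 kcal/mol, which counts as about the same; going from the gas phase to the SMD (solvation model based on density) continuum model of acetonitrile at B3LYP-D3(BJ)/def2-SVP, in electronic energy, raises the barrier, counted from the reactant at its lowest located minimum, by 1.2 kcal/mol. Next, going from the gas phase to a conductor-like polarizable continuum model of toluene at B3LYP-D3(BJ)/def2-SVP, in electronic energy, moves the barrier, counted from the reactant at its lowest located minimum, by 0.1 kcal/mol, which counts as about the same; going from the gas phase to the SMD (solvation model based on density) continuum model of toluene at B3LYP-D3(BJ)/def2-SVP, in electronic energy, raises the barrier, counted from the reactant at its lowest located minimum, by 1.2 kcal/mol.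

Where does the step lead? The path ends with a reaction energy of 4.8 kcal/mol in electronic energy between the minima at the two ends of the path at B3LYP-D3(BJ)/def2-SVP in the gas phase. The step carries a reaction energy of 10.5 kcal/mol in electronic energy between the minima at the two ends of the path at ωB97M-V/def2-TZVP//B3LYP-D3(BJ)/def2-SVP in the gas phase.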